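Start with the groups at the reacting atoms, as drawn: `[H]/[O+:6]=[C-:9]/[C:1](=C/C)[CH2:4]C>>CC=[C:1]=[C:9]([OH:6])[CH2:4]C`. The bonds that change in this step: a carbon-carbon bond forms, a carbon-carbon bond breaks, a carbon-carbon single bond becomes a double bond and a carbon-oxygen double bond becomes a single bond; the members of its class, steps that start from one molecule, drawn from a public data set and recomputed here, share this pattern. For the class it counts which bonds change and which of them share an atom, nothing else in the molecule; no member has more than 10 non-hydrogen atoms. C9 carries a formal negative charge and has two neighbours, O6 and C1. O6 carries a formal positive charge and a hydrogen, and its double bond to C9 is the one carbon-oxygen bond in the molecule. C1 is an alkene carbon: its double bond runs to a carbon bearing a methyl group, and its third neighbour, beside C9, is C4, the methylene carbon of an ethyl group. The ethyl group shifts from C1 to the neighbouring C9, attached through C4 in both molecules. C4-C9 forms and C4-C1 breaks. C9-O6 drops to a single bond and C9-C1 rises to a double bond. At the saddle point three of the four labelled atoms form a ring, and the other labelled atom lies outside it. The product is an allene with no formal charges: C1 now stands between two double bonds, one to C9 and one to the carbon bearing the methyl group, and C9 bears the ethyl group and a hydroxyl group at O6. The geometries come from B3LYP-D3(BJ)/def2-SVP; the barriers, electronic energies in the gas phase, count from the minimum at the reactant end of the path. This step's barrier reads 45.4 kcal/mol at B3LYP/def2-SVP and 45.2 kcal/mol at B3LYP-D3(BJ)/def2-SVP, a move by -0.2 kcal/mol. In its class, 62 steps computed alike, the same change comes to +0.1 kcal/mol in the median and to between -0.1 kcal/mol and +0.5 kcal/mol in eight of ten: this step lies under the lower end of that span. A small median move, +0.1 kcal/mol: the allowance is what to mind; for a next step of this class computed alike, add the class's median to its barrier at B3LYP/def2-SVP and allow 0.4 kcal/mol either way for the barrier at B3LYP-D3(BJ)/def2-SVP: in the class itself that held for eight of ten or more of the steps. With nothing added this step's barrier at B3LYP/def2-SVP lies 0.2 kcal/mol from the one at B3LYP-D3(BJ)/def2-SVP; the class's median brings it to 45.5 kcal/mol, which is 0.3 kcal/mol off: within the allowance; for this one step adding the median widens the miss; the allowance is the longer of the span's two sides from the median, so a step beyond the end nearer the median can still lie within the allowance. This step is itself among the 62 steps counted.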